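`[CH:6]#[N+:1][O-:3].COC[C:4](C(F)F)=[O:5]>>COC[C@@:4]1(C(F)F)[O:3][N:1]=[CH:6][O:5]1`

`Br[C:6]#[N+:1][O-:3].COC[C:4](C(F)F)=[O:5]>>COC[C@@:4]1(C(F)F)[O:3][N:1]=[C:6](Br)[O:5]1`

Taken from left to right as drawn, each of the two reactions is a 1,3-dipolar cycloaddition of a nitrile oxide to a carbonyl group.

The ketone is the same in both reactions: its carbonyl carbon C4 carries a methoxymethyl group and a difluoromethyl group, and its carbonyl oxygen is O5. Its partner on the left-hand side is a nitrile oxide, a chain of C6, N1 and O3, with a positive charge drawn on N1 and a negative one on O3. The right-hand side of each reaction is one molecule, a five-membered ring running C4, O3, N1, C6, O5 and back to C4, and it carries no formal charges. Two new bonds close that ring: C6-O5 forms and O3-C4 forms. No atoms bonded on the left come apart on the right. C6-N1 is drawn triple on the left and double on the right, and O5-C4 drops to a single bond. The one group that differs sits on C6. In the hydrogen member it is a hydrogen atom, in the bromo member a bromine atom. On both sides of each reaction that group is bonded directly to C6, an atom whose bonds change: at the carbon end of the nitrile oxide on the left, and on the ring carbon between N1 and O5 on the right.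

One definition serves both members: right-hand side less left-hand side, taken between the separate, relaxed molecules of the two sides; the same structures, optimised at B3LYP-D3(BJ)/def2-SVP, are used for both kinds of energy, and the harmonic frequencies come from that level; the level B3LYP-D3(BJ)/def2-SVP and the gas phase are common to the four reaction energies; two reaction energies within 1.0 kcal/mol of each other are too close to call; otherwise the more negative one is named as the lower; zero-point correction means adding, for each molecule, the energy that its harmonic vibrations keep at absolute zero.

The hydrogen member has a reaction energy of -35.8 kcal/mol in electronic energy, the bromo member one of -39.1 kcal/mol: a difference of 3.3 kcal/mol, and the bromo member lies lower.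

In the zero-point-corrected energy, -30.9 kcal/mol is computed as the reaction energy of the hydrogen member, -36.0 kcal/mol as that of the bromo member: the bromo member is lower in reaction energy by 5.1 kcal/mol.

On paper, the bromo member's reaction forwards and the hydrogen member's backwards add up to an exchange, whose energy is the bromo member's reaction energy less the hydrogen member's.

From electronic energy to the zero-point-corrected energy, +4.9 kcal/mol is the shift of the hydrogen member's reaction energy and +3.1 kcal/mol that of the bromo member's; the difference was -3.3 kcal/mol and becomes -5.1 kcal/mol: a change of 1.8 kcal/mol.

From 42 reactions of this class 42 pairs were formed and counted: the median sizes are 4.4 kcal/mol for the shift of a reaction energy and 1.2 kcal/mol for the change of a difference; in eight pairs out of ten the change stays at 1.5 kcal/mol or less; ranking is possible in electronic energy for 40 pairs: in the zero-point-corrected energy the ranking comes out the same in 40, opposite in none, too close to call in none; this pair was itself counted for the class.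

Looking ahead to the next pair of this class, take the difference as it stands in electronic energy and use that value in the zero-point-corrected energy: eight pairs out of ten stay within 1.5 kcal/mol; the ranking is kept in 40 of 40 ranked pairs; single reaction energies are shifted at least twice as much, 4.4 kcal/mol against 1.2 kcal/mol in the median; whether the harmonic treatment is right in itself, these counts do not say.

This pair's own difference changes by 1.8 kcal/mol between the two settings, outside the rule's 1.5 kcal/mol; the bromo member stays the lower member, in electronic energy and in the zero-point-corrected energy.

How often such an estimate holds was counted on some computed cases of the class; for further cases it may hold less often.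

On the same geometries the more reliable ωB97M-V/def2-TZVP gives electronic reaction energies of -41.6 kcal/mol for the hydrogen member and -47.2 kcal/mol for the bromo member.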